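`O=c1o[cH:5][c:9](C(F)(F)F)[cH:7][cH:1]1.[CH:2]#[CH:4]>>O=C1O[C@@H:5]2[C:9](C(F)(F)F)=[CH:7][C@H:1]1[CH:2]=[CH:4]2`

`O=c1o[cH:5][c:9](C(F)(F)F)[cH:7][cH:1]1.c1ccc([C:2]#[CH:4])nc1>>O=C1O[C@H:5]2[C:9](C(F)(F)F)=[CH:7][C@@H:1]1[C:2](c1ccccn1)=[CH:4]2`

The two reactions shown share their class: either one, taken from left to right as drawn, is a Diels-Alder reaction of a 2-pyrone with an alkyne.

In the hydrogen member and the 2-pyridyl member alike, the left-hand side holds the same six-membered ring: a lactone in which the ring oxygen is bonded to C5 and to the carbonyl carbon, the carbonyl carbon is bonded to C1, and C9 carries a trifluoromethyl group. Beside this ring stands an alkyne, with its triple bond between C2 and C4. In the hydrogen member that alkyne is ethyne, with a hydrogen on each of C2 and C4. In the 2-pyridyl member C4 carries a hydrogen and C2 carries a 2-pyridyl group, bonded through the ring carbon next to the pyridine nitrogen.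

The right-hand side of each reaction is one molecule, a bicycle whose bridgeheads C1 and C5 are linked by three two-atom bridges: the carbonyl carbon with the ring oxygen, C7 with C9, and C2 with C4. Two new single bonds appear there: C1-C2 forms, and C5-C4 forms. C1-C7 and C9-C5 each drop to a single bond. C7-C9 rises to a double bond, and C2-C4 drops to a double bond.

The one group changed between the members is the one on C2, hydrogen or 2-pyridyl. On each side it sits on an atom whose bonds change: on the left-hand side on an alkyne carbon, on the right-hand side on an alkene carbon bonded to the bridgehead C1.

Lower means further towards the negative; at 1.0 kcal/mol or less apart, two reaction energies are too close to call; the reaction energies compared are electronic ones, from the single level B3LYP-D3(BJ)/def2-SVP; both reaction energies are defined alike: the difference between the separate, relaxed molecules of the two sides, with the left-hand side subtracted; the structures of reactants and products were optimised once, in the gas phase, and both media use them.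

In the gas phase, -39.7 kcal/mol is computed as the reaction energy of the hydrogen member, -43.1 kcal/mol as that of the 2-pyridyl member, so that the 2-pyridyl member lies 3.4 kcal/mol lower.

The hydrogen member has a reaction energy of -38.6 kcal/mol in a conductor-like polarizable continuum model of toluene, the 2-pyridyl member one of -41.8 kcal/mol: a difference of 3.2 kcal/mol, and the 2-pyridyl member lies lower.

Subtracting the hydrogen member's reaction energy from the 2-pyridyl member's gives the energy of a formal exchange: the 2-pyridyl member's reaction forwards, the hydrogen member's backwards.

As the medium changes, the hydrogen member's reaction energy shifts by +1.1 kcal/mol, the 2-pyridyl member's by +1.3 kcal/mol; that takes the difference from -3.4 kcal/mol to -3.2 kcal/mol: a change of 0.2 kcal/mol.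

From 315 reactions of this class 533 pairs were formed and counted: 0.3 kcal/mol is the median size of a difference's change, 1.1 kcal/mol that of a reaction energy's shift; in eight pairs out of ten the change is 0.5 kcal/mol or less; ranking is possible in the gas phase for 414 pairs: in the conductor-like model of toluene the ranking comes out the same in 395, opposite in none, too close to call in 19; this pair was itself counted.

In the case of one more pair from this class, estimate the difference in the conductor-like model of toluene by the one in the gas phase; eight times out of ten the two lie within 0.5 kcal/mol; the lower member stays the lower in 395 of 414 pairs that can be ranked; for a single reaction energy the median shift is 1.1 kcal/mol, two times the difference's 0.3 kcal/mol or more; what is measured is the change of medium, not the error of the continuum model.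

This pair: a change of 0.2 kcal/mol in the difference, within the 0.5 kcal/mol that covers eight pairs in ten; in the gas phase as in the conductor-like model of toluene, the lower reaction energy belongs to the 2-pyridyl member.

How often such an estimate holds was counted on some computed cases of the class; for further cases it may hold less often.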